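`C[C:1]#[N+:7][CH-:4][C:8](Oc1ccccc1)=[CH2:6]>>C[C:1]1=[N:7][CH:4]=[C:8](Oc2ccccc2)[CH2:6]1`

`C[C:1]#[N+:7][CH-:4][C:8](C(F)F)=[CH2:6]>>C[C:1]1=[N:7][CH:4]=[C:8](C(F)F)[CH2:6]1`

Taken from left to right as drawn, the one reaction is a 1,5-electrocyclisation of a C-vinyl nitrile ylide and so is the other.

The single change between the two structures is the group on C8: the phenoxy member carries a phenoxy group there, the difluoromethyl member a difluoromethyl group. On the left-hand side of each reaction stands an open chain, in which C1, bearing a methyl group, is triply bonded to N7, N7 is singly bonded to C4, C4 is singly bonded to C8, and C8 is doubly bonded to the methylene end C6. This chain carries a positive formal charge on N7 and a negative one on C4. The right-hand side of each reaction is a neutral five-membered ring containing one nitrogen atom. In both members, C1-C6 forms as a new single bond and closes that ring. C4-C8 rises to a double bond, and C8-C6 drops to a single bond. C1-N7, triple on the left-hand side, is a double bond on the right-hand side, and both formal charges are gone. On each side the group is bonded directly to C8, through its oxygen atom in the phenoxy member and through its carbon atom in the difluoromethyl member. C8 is itself an atom whose bonds change, and it stands next to C6, one end of the new bond.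

What is compared throughout is the reaction energy at B3LYP-D3(BJ)/def2-SVP in the gas phase; neither kind of energy has structures of its own: structures and harmonic frequencies are those of B3LYP-D3(BJ)/def2-SVP; a difference of 1.0 kcal/mol or less is too close to call; above that, the lower reaction energy is the more negative or less positive one; both reaction energies are defined alike: the difference between the reactant and the product, each at its lowest located minimum, with the left-hand side subtracted; in the free energies the temperature is 298.15 K and each molecule is an ideal gas at 1 atm.

Taken in electronic energy, the reaction energy is -38.9 kcal/mol in the phenoxy member's case and -42.4 kcal/mol in the difluoromethyl member's; the difluoromethyl member's reaction energy is the lower of the two, by 3.5 kcal/mol.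

In free energy the phenoxy member shows a reaction energy of -34.8 kcal/mol, the difluoromethyl member one of -38.9 kcal/mol, so that the difluoromethyl member lies 4.1 kcal/mol lower.

On paper, the difluoromethyl member's reaction forwards and the phenoxy member's backwards add up to an exchange, whose energy is the difluoromethyl member's reaction energy less the phenoxy member's.

On going from electronic energy to free energy the reaction energy of the phenoxy member shifts by +4.1 kcal/mol, the one of the difluoromethyl member by +3.5 kcal/mol; the difference reads -3.5 kcal/mol in electronic energy and -4.1 kcal/mol in free energy and so changes by 0.6 kcal/mol.

For 112 pairs from 98 reactions of the class, the median sizes are 3.9 kcal/mol for the shift of a reaction energy and 0.6 kcal/mol for the change of a difference; in eight pairs out of ten the change stays at 1.1 kcal/mol or less; ranking is possible in electronic energy for 81 pairs: in free energy the ranking comes out the same in 78, opposite in none, too close to call in 3; this pair is part of that count.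

On a further pair from this class, carry the difference in electronic energy over unchanged; eight times out of ten the difference in free energy lies within 1.1 kcal/mol of that; in 78 of the 81 ranked pairs the lower member stays the same; for a single reaction energy the median shift is 3.9 kcal/mol, two times the difference's 0.6 kcal/mol or more; agreement between the two settings is counted; the accuracy of the harmonic treatment is a separate matter.

Carried over unchanged, this pair's difference would be off by 0.6 kcal/mol, within the 1.1 kcal/mol allowed; and the difluoromethyl member keeps the lower reaction energy from electronic energy to free energy.

How often such an estimate holds was counted on some computed cases of the class; for further cases it may hold less often.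

B3LYP-D3(BJ)/def2-SVP puts the electronic reaction energies too high: on the same geometries ωB97M-V/def2-TZVP gives -47.1 kcal/mol for the phenoxy member and -52.2 kcal/mol for the difluoromethyl member.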